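For the reaction `CC(=O)[N-:2]/[N+:4](C)=[N:6]/C.COC(=O)[CH:9]=[CH2:3]>>COC(=O)[C@H:9]1[N:6](C)[N:4](C)[N:2](C(C)=O)[CH2:3]1`, where on the path does the transition state lie, how high does it stand, and what does the path look like from the reactant end to the product end?

At the reactant end stand the two partners, the azimine `CC(=O)[N-:2]/[N+:4](C)=[N:6]/C` and the alkene `COC(=O)[CH:9]=[CH2:3]`. The azimine holds a chain of three nitrogens. N2 bears the acetyl group and a formal negative charge, N4 in the middle bears a methyl group and a formal positive charge, and N6 bears the other methyl group and is joined to N4 by a double bond. The alkene has C9, which bears the ester group, joined by a double bond to C3, the methylene end. The step drawn here, read from left to right, is a 1,3-dipolar cycloaddition of an azimine to an alkene.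

Reading the labels across the arrow, N6 becomes bonded to C9 and N2 becomes bonded to C3. So two bonds form, N6-C9 and N2-C3. N6-N4 drops to a single bond, and C9-C3 drops to a single bond. The molecule drawn on the right is a five-membered ring of three nitrogens and two carbons, and it carries the acetyl group, the two methyl groups and the ester group.

This leaves several questions open. Where between the two ends does the transition state stand? How high is the barrier? Where on the path does each new bond reach its midway mark? How many stages does the path have? In the calculation, the transition state has the shape exo, with the ester carbonyl group s-trans to the reacting C9-C3 double bond.

For the energies, the level is B3LYP-D3(BJ)/def2-SVP in the gas phase and the energies are given in electronic energy, unless something else is named; a barrier is counted from the complex of the two partners. For the bonds, charges are IAO charges and bond orders are Wiberg bond orders in the IAO basis.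

The pairs of atoms to look at along the path are N6 with C9 and N2 with C3. At 4% of the stretch of the path in which the bonds change the electronic energy at B3LYP-D3(BJ)/def2-SVP in the gas phase is 3.9 kcal/mol above the complex of the two partners, with N6-C9 at 2.67 Å (bond order 0.05), N2-C3 at 2.67 Å (0.07).

Next comes the summit of the path. The transition state lies at 53% of the stretch of the path in which the bonds change. Judged by how far the bond changes have come, the transition state is central.

How high is that summit? The calculation gives the step a barrier in electronic energy above the complex of the two partners at B3LYP-D3(BJ)/def2-SVP in the gas phase that comes to 11.4 kcal/mol. Beside it stands a barrier in electronic energy above the complex of the two partners at ωB97M-V/def2-TZVP//B3LYP-D3(BJ)/def2-SVP in the gas phase that comes to 14.4 kcal/mol.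

At the summit the same two pairs of atoms are the ones to read. At 53% of the stretch of the path in which the bonds change the electronic energy at B3LYP-D3(BJ)/def2-SVP in the gas phase is 11.4 kcal/mol above the complex of the two partners, with N6-C9 at 2.19 Å (bond order 0.34), N2-C3 at 2.02 Å (0.45).

Where on the stretch does each new bond reach its midway mark? N6-C9 is half changed at 64% of the stretch of the path in which the bonds change. N2-C3 is half changed at 56% of that stretch.

How many stages does the path have? The path has a single stage.

Beyond the summit, the two pairs of atoms are the ones to read once more. At 98% of the stretch of the path in which the bonds change the electronic energy at B3LYP-D3(BJ)/def2-SVP in the gas phase is 14.5 kcal/mol below the complex of the two partners, with N6-C9 at 1.63 Å (bond order 0.88), N2-C3 at 1.52 Å (0.94). The point at 98% of that stretch is not the path's end: its energy stands 8.6 kcal/mol above the minimum at the product end of the path. The step has a reaction energy in electronic energy between the minima at the two ends of the path at B3LYP-D3(BJ)/def2-SVP in the gas phase that comes to -23.1 kcal/mol.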